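The forecaster looked at these structures: `C(=O)(/[CH:6]=[CH:9]/c1sccc1)c1ccc(cc1)OC[C@@H]1CS1.C1[CH:8]=[CH:7][CH:5]=[CH:4]1.C(Nc1cc(C(F)(F)F)cc(c1)C(F)(F)F)(Nc1cc(cc(c1)C(F)(F)F)C(F)(F)F)=S>>c1(OC[C@@H]2CS2)ccc(cc1)C(=O)[C@@H:6]1[C@@H:9](c2cccs2)[C@@H:4]2[CH:5]=[CH:7][C@H:8]1C2.FC(F)(c1cc(NC(=S)Nc2cc(cc(c2)C(F)(F)F)C(F)(F)F)cc(C(F)(F)F)c1)F`. Read left to right, the step is a Diels-Alder reaction of an unsaturated carbonyl compound with a thiourea beside it. The forecaster was given the drawings, the changing bonds, the method and the questions, and no number. The forecaster thought first of the diaryl thiourea, which should take no covalent part. Its role should be to draw electron density out of the enone through contact with the carbonyl oxygen, and that should lower the acceptor orbital of the enone. The forecaster reasoned that polarising the enone would put the greatest electrophilic character on the beta carbon C9. The electron-rich diene terminus C4 should bond to C9 ahead of the other pair. The forecaster argued that C6 would pass the developing negative charge into its acyl group as an enolate-like unit, and that C6-C8 should be the longer bond at the saddle point. The forecaster thought that the thienyl group on C9 would moderate this difference by donating electron density into the beta position. It reasoned that pyramidalising C9 would give up part of the conjugation of that group with the alkene. The forecaster expected the thiourea to push the other way, though less strongly than a full Lewis acid would. The forecaster reasoned from a simple enone with cyclopentadiene toward the barrier. It assumed that association of the diene, the substrate and the thiourea would give the transition state no advantage. It reasoned that the substituent on the beta carbon and the lost conjugation through the chalcone-like system would raise that barrier, and that the thiourea would lower it again.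

In the product, C9-C4 and C6-C8 are new bonds, C6-C9, C4-C5 and C7-C8 have dropped to single bonds, and C5-C7 has risen to a double bond. OrbMol v2 (a neural network potential) yielded the energies and coordinates. The potential imitates ωB97M-V/def2-TZVPD. A small network trained on similar steps at the potential's target DFT level corrected both geometries and energies. Here numbers mean gas-phase electronic energy, counted from the reactant-side minimum; at the reactant end the molecules lie together as a single complex. The calculation finds an activation barrier of 16.4 kcal/mol. The blind guess of 17.0 kcal/mol for the barrier ended up 0.6 kcal/mol too high. The step has an energy of reaction of -20.8 kcal/mol from the first minimum to the last, the products staying together as one complex. Bond orders are of Wiberg's kind, from GFN2-xTB. At the transition state the diene carbons show a bond order of 1.41 for C4-C5 at the saddle point, a bond order of 1.40 for C5-C7 and a bond order of 1.50 for C7-C8. The alkene carbons show a bond order of 1.37 for C6-C9. The new bonds carry a bond order of 0.38 for C9-C4 and a bond order of 0.22 for C6-C8. The optimised product has C9-C4 measuring 1.57 Å at the path's product end and C6-C8 at 1.57 Å at the end of the path. The transition state itself has C9-C4 at 2.07 Å in the transition structure. The forecast of 2.10 Å for C9-C4 proved 0.03 Å too long. C6-C8 at the saddle, 2.36 Å, is longer than C9-C4, 2.07 Å. The blind guess of 2.50 Å for C6-C8 in the transition state proved 0.14 Å too long. The start is one located arrangement of the partners, in one conformer, which need not be the lowest. The drawing leaves out a hydrogen bond from a hydrogen on nitrogen of the diaryl thiourea to a carbonyl oxygen, present at all three points. The carbonyl group on the alkene lies under the diene (endo), and the other approach is not told here.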